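The (trimethylsilyl)methyl member is drawn as `C[Si](C)(C)C/[CH:7]=[CH:2]/[O:8][CH2:9][C:4]#[CH:6]>>C[Si](C)(C)C[C@H:7]([CH:6]=[C:4]=[CH2:9])[CH:2]=[O:8]`, and the ethoxycarbonyl member as `CCOC(=O)/[CH:7]=[CH:2]/[O:8][CH2:9][C:4]#[CH:6]>>CCOC(=O)[C@H:7]([CH:6]=[C:4]=[CH2:9])[CH:2]=[O:8]`. Taken from left to right as drawn, each of the two reactions is a propargyl Claisen-type [3,3]-sigmatropic rearrangement to an allene.

Both members share one chain of atoms on the left-hand side: C7 is doubly bonded to C2, C2 is bonded to O8, O8 to C9, C9 to C4, and C4 is triply bonded to the terminal carbon C6. Each left-hand side is a single molecule, a vinyl propargyl ether. Each right-hand side is also a single molecule, in which C7 carries one hydrogen, an aldehyde carbon C2 and the allene chain C6, C4, C9. The right-hand side has the new bond C7-C6, and the bond O8-C9 is lost. C2-O8 rises to a double bond, and C7-C2 drops to a single bond. C9-C4 rises to a double bond, and C4-C6 drops from a triple to a double bond. The one group that is changed stands on C7: (trimethylsilyl)methyl in the first member, ethoxycarbonyl in the second. On each side of both reactions it is bonded directly to C7, an atom whose bonds change, and it is next to C2 on each side and next to C6 on the right-hand side.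

A difference of 1.0 kcal/mol or less is too close to call; above that, the lower reaction energy is the more negative or less positive one; only the level changes; the reaction energies stay electronic and in the gas phase; reactants and products keep the structures optimised at B3LYP-D3(BJ)/def2-SVP, at whichever level their energy is computed; either member's reaction energy is a difference between the reactant and the product, each at its lowest located minimum: right-hand side less left-hand side. For the reaction energy at B3LYP/def2-SVP the calculation returns -20.6 kcal/mol for the (trimethylsilyl)methyl member and -14.0 kcal/mol for the ethoxycarbonyl member; the two differ by 6.6 kcal/mol, with the (trimethylsilyl)methyl member the lower. At B3LYP-D3(BJ)/def2-SVP the (trimethylsilyl)methyl member shows a reaction energy of -23.7 kcal/mol, the ethoxycarbonyl member one of -15.9 kcal/mol: the (trimethylsilyl)methyl member is lower in reaction energy by 7.8 kcal/mol. Subtracting the (trimethylsilyl)methyl member's reaction energy from the ethoxycarbonyl member's gives the energy of a formal exchange: the ethoxycarbonyl member's reaction forwards, the (trimethylsilyl)methyl member's backwards. Putting B3LYP-D3(BJ)/def2-SVP in place of B3LYP/def2-SVP shifts the (trimethylsilyl)methyl member's reaction energy by -3.1 kcal/mol and the ethoxycarbonyl member's by -1.9 kcal/mol; the difference was +6.6 kcal/mol and becomes +7.8 kcal/mol: a change of 1.2 kcal/mol. For 80 counted pairs from 55 reactions of the class, by size, reaction energies shift by 1.9 kcal/mol in the median and differences change by 0.8 kcal/mol; eight in ten differences change by no more than 1.5 kcal/mol; 73 pairs can be ranked at B3LYP/def2-SVP, and at B3LYP-D3(BJ)/def2-SVP the ranking is unchanged in 68, reversed in none and lost, as too close, in 5; this pair is one of the pairs counted for the class. If a further pair from the class is to be judged, no correction is applied: the difference at B3LYP/def2-SVP is taken over at B3LYP-D3(BJ)/def2-SVP, and eight times out of ten that misses by 1.5 kcal/mol or less; the ranking is kept in 68 of 73 ranked pairs; a difference changes by 0.8 kcal/mol in the median, a reaction energy on its own shifts by 1.9 kcal/mol: at least twice as much; the counts compare one setting with the other and give no verdict on either level. For this pair the rule is off by 1.2 kcal/mol, a miss within the 1.5 kcal/mol that covers eight pairs in ten; at B3LYP/def2-SVP as at B3LYP-D3(BJ)/def2-SVP, the lower reaction energy belongs to the (trimethylsilyl)methyl member.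

How often such an estimate holds was counted on some computed cases of the class; for further cases it may hold less often.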